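`C[CH:5]=[N+:3]=[N-:8].CC(=O)[C:1]1=[CH:4]C(=O)C=CC1=O`

C5 of the diazo compound carries a methyl group and one hydrogen and is doubly bonded to N3, the central nitrogen, which bears a positive formal charge. N8, the terminal nitrogen, bears the negative formal charge. In the six-membered ring of the quinone, C1 carries an acetyl group and C4 carries one hydrogen, and each of the two stands next to a ring carbonyl. C1 and C4 are joined by a double bond. As drawn, the reaction is `C[CH:5]=[N+:3]=[N-:8].CC(=O)[C:1]1=[CH:4]C(=O)C=CC1=O>>CC(=O)[C@:1]12C(=O)C=CC(=O)[C@H:4]1[N:8]=[N:3][C@@H:5]2C`.

Which bonds must change? The product joins C5 to C1 and N8 to C4, so two bonds form. C5-N3 drops to a single bond, and C1-C4 drops to a single bond. No bond breaks as drawn, and both nitrogens remain in the product, joined by a double bond and free of formal charge.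

What skeleton results? C1, C4, N8, N3 and C5 make up a new five-membered ring, which shares C1 and C4 with the six-membered ring. That six-membered ring keeps both ring carbonyls and its other carbon-carbon double bond. In the product C1 bears four carbons, one of them from the acetyl group, C4 bears N8 and its hydrogen, and C5 bears N3, the methyl group and its hydrogen. All three are drawn as stereocentres.

Which ends meet? Each partner offers two: C5 or N8 on one side, C1 or C4 on the other. In this step the carbon end, C5, meets the acetyl-bearing C1, and the nitrogen end, N8, meets C4, the carbon with the hydrogen. At the transition state the reacting atoms form a ring of five atoms, and a carbonyl group conjugated with the C1-C4 double bond lies s-cis to that bond.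

How high is the barrier to this saddle point?

Each number in a solvent rests on single points at the gas-phase geometries, in electronic energy at B3LYP-D3(BJ)/def2-SVP, and is set against the gas phase; the barrier is counted from the complex of the two partners; up to 0.5 kcal/mol counts as about the same. The calculation finds a barrier of 10.5 kcal/mol in the gas phase. Acetonitrile lowers the barrier by 1.5 kcal/mol in the conductor-like model and lowers it by 1.3 kcal/mol in SMD. Toluene lowers the barrier by 0.8 kcal/mol in the conductor-like model and lowers it by 0.2 kcal/mol in SMD: the second counts as about the same as in the gas phase. In the conductor-like model the barrier comes out 0.7 kcal/mol lower in acetonitrile than in toluene.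

Charges are IAO charges. The labelled atoms are C5, N3 and N8 of the diazo unit and C1 and C4 of the quinone ring, and at them C5-C1 and N8-C4 form and C5-N3 and C1-C4 drop to single bonds. The labelled atoms bear 0.26 e less charge, whatever its sign, at the transition state than at the reactant end of the path. In every 100 steps computed alike whose labelled atoms bear over 0.10 e less charge, signs aside, at the transition state, acetonitrile in the conductor-like model lowers the barrier in 31, raises it in 33 and leaves it about the same in 36: this step belongs to the 31 with the lower barrier; in SMD acetonitrile lowers this step's barrier.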